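`CC/[CH:7]=[N+:4](/C)[O-:6].NC(=O)[CH:3]=[CH2:5]`

Two bonds have to be made in this step, C7-C5 and O6-C3, and none has to be broken. The two reacting molecules are `CC/[CH:7]=[N+:4](/C)[O-:6]` and `NC(=O)[CH:3]=[CH2:5]`. In the first, C7 is doubly bonded to N4, which carries a methyl group and the formally negative O6. In the second, the methylene carbon C5 is doubly bonded to C3, which bears the primary amide group. As C7-C5 forms and O6-C3 forms, a ring closes through C7, N4, O6, C3 and C5, giving `CC[C@H:7]1[N:4](C)[O:6][C@@H:3](C(N)=O)[CH2:5]1`. In that drawn product C7-N4 drops to a single bond and C5-C3 drops to a single bond. The amide group ends up on the ring carbon next to oxygen, and the ethyl group stays on C7. The saddle point located for this addition has the exo shape, with the amide carbonyl group s-cis to the reacting C5-C3 double bond, and it was optimised, like the minima on both sides, at B3LYP-D3(BJ)/def2-SVP in the gas phase.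

What remains open is a matter of numbers. How high is the barrier at the level of the geometries themselves? What does each of the other levels give as a single point on those same structures? By how much does each differ from the starting value? A convention comes before any energy: barriers are counted from the separated molecules; unless something else is named they are given in electronic energy, in the gas phase, at B3LYP-D3(BJ)/def2-SVP.

For the barriers, on the geometries optimised at B3LYP-D3(BJ)/def2-SVP, the saddle point's and those of the minima on both sides, the barrier in electronic energy above the separated molecules in the gas phase comes to 2.6 kcal/mol at B3LYP-D3(BJ)/def2-SVP, 10.6 kcal/mol at B3LYP/6-31G(d), 8.4 kcal/mol at B3LYP-D3(BJ)/def2-TZVP, 7.3 kcal/mol at M06-2X/6-311+G(d,p), 9.5 kcal/mol at M06-2X/def2-TZVP and 6.0 kcal/mol at PBE0-D3(BJ)/def2-TZVP.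

The reaction energy is the second quantity of interest. The calculation yields a -32.9 kcal/mol reaction energy in electronic energy between the separate, relaxed molecules of the two sides at B3LYP-D3(BJ)/def2-SVP in the gas phase. With the other double-zeta description one obtains a -26.4 kcal/mol reaction energy in electronic energy between the separate, relaxed molecules of the two sides at B3LYP/6-31G(d)//B3LYP-D3(BJ)/def2-SVP in the gas phase. The triple-zeta single point has a -24.6 kcal/mol reaction energy in electronic energy between the separate, relaxed molecules of the two sides at B3LYP-D3(BJ)/def2-TZVP//B3LYP-D3(BJ)/def2-SVP in the gas phase.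

The shifts against the level of the geometries come next, in the same order of levels. Set against B3LYP-D3(BJ)/def2-SVP, B3LYP/6-31G(d)//B3LYP-D3(BJ)/def2-SVP raises the barrier, counted from the separated molecules, by 8.0 kcal/mol, both in electronic energy in the gas phase. Set against B3LYP-D3(BJ)/def2-SVP, B3LYP-D3(BJ)/def2-TZVP//B3LYP-D3(BJ)/def2-SVP raises the barrier, counted from the separated molecules, by 5.8 kcal/mol, both in electronic energy in the gas phase. Set against B3LYP-D3(BJ)/def2-SVP, M06-2X/6-311+G(d,p)//B3LYP-D3(BJ)/def2-SVP raises the barrier, counted from the separated molecules, by 4.7 kcal/mol, both in electronic energy in the gas phase. Set against B3LYP-D3(BJ)/def2-SVP, M06-2X/def2-TZVP//B3LYP-D3(BJ)/def2-SVP raises the barrier, counted from the separated molecules, by 7.0 kcal/mol, both in electronic energy in the gas phase. Set against B3LYP-D3(BJ)/def2-SVP, PBE0-D3(BJ)/def2-TZVP//B3LYP-D3(BJ)/def2-SVP raises the barrier, counted from the separated molecules, by 3.4 kcal/mol, both in electronic energy in the gas phase. Outside that comparison, for steps of this kind the more reliable ωB97M-V/def2-TZVP puts the reaction energy about 12 kcal/mol lower than B3LYP-D3(BJ)/def2-TZVP does, which would make it about -37 kcal/mol for this step. ωB97M-V/def2-TZVP also gives this step a barrier of 8.5 kcal/mol.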